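Three bonds have to be made or broken in `O=[C:5]([CH:6]=[N+:7]=[N-:9])[CH2:2]CC(F)F>>[N:9]#[N:7].O=[C:5]=[CH:6][CH2:2]CC(F)F`: C2-C6, C2-C5 and C6-N7. C2-C6 forms, while C2-C5 and C6-N7 break. In the same step C5-C6 rises to a double bond and N7-N9 rises to a triple bond. Read from the structures, the chain carbon C2 leaves the carbonyl carbon C5 and ends up on C6, the carbon that bears the diazo group in the reactant. C5 keeps its oxygen, dinitrogen departs from C6, and the far end of the chain, with its two fluorine atoms, takes no part in the bond changes.

As drawn, from left to right, this step is a Wolff rearrangement.

The saddle point of this step and the minima on both sides were optimised at B3LYP-D3(BJ)/def2-SVP in the gas phase, and each further level in this discussion is a single point on those same structures. Three questions stand open. How high does the saddle point lie above the reactant? How much energy separates the reactant from dinitrogen and the ketene? And how far does each number differ from one level to the next?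

Energies are given in electronic energy at B3LYP-D3(BJ)/def2-SVP in the gas phase, unless something else is named, and a barrier is counted from the reactant at its lowest located minimum. For the climb to the saddle point, the calculation gives a 45.3 kcal/mol barrier in electronic energy above the reactant at its lowest located minimum at B3LYP-D3(BJ)/def2-SVP in the gas phase. The overall change comes to a -20.0 kcal/mol reaction energy in electronic energy between the separate, relaxed molecules of the two sides at B3LYP-D3(BJ)/def2-SVP in the gas phase.

The first further level changes the functional and keeps the basis set. The same saddle point now stands at a 50.0 kcal/mol barrier in electronic energy above the reactant at its lowest located minimum at PBE0-D3(BJ)/def2-SVP//B3LYP-D3(BJ)/def2-SVP in the gas phase. For the two sides of the reaction, the computed figure is a -16.9 kcal/mol reaction energy in electronic energy between the separate, relaxed molecules of the two sides at PBE0-D3(BJ)/def2-SVP//B3LYP-D3(BJ)/def2-SVP in the gas phase. In electronic energy in the gas phase, the change from B3LYP-D3(BJ)/def2-SVP to PBE0-D3(BJ)/def2-SVP//B3LYP-D3(BJ)/def2-SVP raises the barrier, counted from the reactant at its lowest located minimum, by 4.8 kcal/mol.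

The next level keeps that functional and changes the basis set. Here the step has a 43.6 kcal/mol barrier in electronic energy above the reactant at its lowest located minimum at PBE0-D3(BJ)/def2-TZVP//B3LYP-D3(BJ)/def2-SVP in the gas phase. The overall change is a -22.2 kcal/mol reaction energy in electronic energy between the separate, relaxed molecules of the two sides at PBE0-D3(BJ)/def2-TZVP//B3LYP-D3(BJ)/def2-SVP in the gas phase. In electronic energy in the gas phase, the change from B3LYP-D3(BJ)/def2-SVP to PBE0-D3(BJ)/def2-TZVP//B3LYP-D3(BJ)/def2-SVP lowers the barrier, counted from the reactant at its lowest located minimum, by 1.6 kcal/mol.

A second functional then enters on the original basis set. The calculation here finds a 45.2 kcal/mol barrier in electronic energy above the reactant at its lowest located minimum at ωB97X-D/def2-SVP//B3LYP-D3(BJ)/def2-SVP in the gas phase. Between the two sides stands a -23.3 kcal/mol reaction energy in electronic energy between the separate, relaxed molecules of the two sides at ωB97X-D/def2-SVP//B3LYP-D3(BJ)/def2-SVP in the gas phase. In electronic energy in the gas phase, the change from B3LYP-D3(BJ)/def2-SVP to ωB97X-D/def2-SVP//B3LYP-D3(BJ)/def2-SVP moves the barrier, counted from the reactant at its lowest located minimum, by 0.1 kcal/mol, which counts as about the same.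

The final level keeps this second functional and changes the basis set. The saddle point of the step now carries a 38.2 kcal/mol barrier in electronic energy above the reactant at its lowest located minimum at ωB97X-D/6-311+G(d,p)//B3LYP-D3(BJ)/def2-SVP in the gas phase. The overall change stands at a -28.6 kcal/mol reaction energy in electronic energy between the separate, relaxed molecules of the two sides at ωB97X-D/6-311+G(d,p)//B3LYP-D3(BJ)/def2-SVP in the gas phase. In electronic energy in the gas phase, the change from B3LYP-D3(BJ)/def2-SVP to ωB97X-D/6-311+G(d,p)//B3LYP-D3(BJ)/def2-SVP lowers the barrier, counted from the reactant at its lowest located minimum, by 7.1 kcal/mol.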